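`CO[C:5]1=[CH:4][CH:9]=[CH:1]C1.C1COC([CH:7]=[O:6])O1`

Before any number, what can be trusted from the drawing alone? Both reactions use the same partner, `[O:6]=[CH:7]C1OCCO1`, with C7 as its aldehyde carbon and O6 as its oxygen. Both use a five-membered carbon ring with two double bonds, C5 and C1 at the ends of that diene. Drawn for the methoxy member, the reaction is `CO[C:5]1=[CH:4][CH:9]=[CH:1]C1.C1COC([CH:7]=[O:6])O1>>CO[C@@:5]12C[C@@H:1]([CH:9]=[CH:4]1)[O:6][C@@H:7]2C1OCCO1`. In each member two bonds form, C5-C7 and C1-O6, in the same step. C7-O6 drops to a single bond, C5-C4 and C9-C1 drop to single bonds, and C4-C9 rises to a double bond. At the transition state of each member the reacting atoms form a ring of six atoms, and the shape is exo.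

One thing differs. The methoxy member has the diene `CO[C:5]1=[CH:4][CH:9]=[CH:1]C1`, and the methyl member has the diene `C[C:5]1=[CH:4][CH:9]=[CH:1]C1`. The varied group stands on C5, an atom that gains a bond. Does a change on that atom touch the barrier? Does it reach only C5-C7, or also C1-O6 at the other end of the diene?

The barriers come first. Energies are given in electronic energy at ωB97M-V/def2-TZVP//B3LYP-D3(BJ)/def2-SVP in the gas phase and a barrier is counted from the separated molecules, unless something else is named. In the calculation, from the methyl member to the methoxy member the barrier in electronic energy above the separated molecules at ωB97M-V/def2-TZVP//B3LYP-D3(BJ)/def2-SVP in the gas phase goes up by 2.5 kcal/mol, from 15.8 kcal/mol to 18.3 kcal/mol.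

What has to be known next is the geometry at each saddle point. The group stands on C5. The next bond to ask about is C5-C7. How long is it? The optimised structures have C5-C7 measuring 1.99 Å at the transition state of the methyl member and C5-C7 measuring 1.96 Å at the transition state of the methoxy member.

A length alone leaves open how far a bond has come. Bond orders are Wiberg bond orders in the IAO basis, at B3LYP-D3(BJ)/def2-SVP. Which of the two new bonds has come further in each member? C5-C7 is further along than C1-O6 at the transition state of the methyl member, and at the transition state of the methoxy member, C5-C7 is further along than C1-O6.

And C1-O6, along with the balance between the two new bonds? The calculation finds that the two members are about the same in the C1-O6 distance, the mean share of their change in bond order that the two forming bonds have made and the synchronicity, all at the transition state. Where does each saddle point lie along its path? Here the transition state is central in both members.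

Where does the step end? In the product `CO[C@:5]12[CH:4]=[CH:9][C@H:1](C1)[O:6][C@@H:7]2C1OCCO1`, C5 carries its group and the new bond to C7, and O6 links C7 to C1. For the two end points, the reaction energy in electronic energy between the separate, relaxed molecules of the two sides at ωB97M-V/def2-TZVP//B3LYP-D3(BJ)/def2-SVP in the gas phase for the methyl member, -16.6 kcal/mol, is lower than that for the methoxy member, -13.4 kcal/mol.

One check remains: does the gap hang on the method behind the energies? In the calculation that produced the geometries, the barrier in electronic energy above the separated molecules at B3LYP-D3(BJ)/def2-SVP in the gas phase for the methyl member, 10.9 kcal/mol, is lower than that for the methoxy member, 12.9 kcal/mol.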